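`[CH2:9]=[O+:6][O-:8].CCS[CH:5]=[CH2:7]>>CCS[CH:5]1[CH2:9][O:6][O:8][CH2:7]1`

`[CH2:9]=[O+:6][O-:8].CC(C)(C)[CH:5]=[CH2:7]>>CC(C)(C)[CH:5]1[CH2:9][O:6][O:8][CH2:7]1`

One class holds both reactions shown: taken from left to right as drawn, either one is a 1,3-dipolar cycloaddition of a carbonyl oxide to an alkene.

One group separates the two reactions: the ethylthio member carries an ethylthio group on C5, joined through sulfur, and the tert-butyl member carries a tert-butyl group there, joined through its quaternary carbon. The left-hand side of each reaction holds two molecules. One is the carbonyl oxide, with C9 doubly bonded to O6, which bears the positive charge, and with the negative charge on O8. The other is the alkene, with C5 doubly bonded to C7. The right-hand side holds one uncharged molecule with a five-membered ring. That ring runs through C5, C9, O6, O8 and C7. In both members, C9-C5 and O8-C7 are new bonds, while C9-O6 and C5-C7 each drop to a single bond. The changed group stands directly on C5 on both sides, and C5 is an atom whose bonds change.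

The structures of reactants and products were optimised once, at B3LYP-D3(BJ)/def2-SVP, and both levels use them; gas phase and electronic energy are common to the four reaction energies; either member's reaction energy is a difference between the separate, relaxed molecules of the two sides: right-hand side less left-hand side; two reaction energies within 1.0 kcal/mol of each other are too close to call; otherwise the more negative one is named as the lower.

At M06-2X/def2-TZVP, -66.8 kcal/mol is computed as the reaction energy of the ethylthio member, -70.3 kcal/mol as that of the tert-butyl member: the tert-butyl member is lower in reaction energy by 3.5 kcal/mol.

At ωB97M-V/def2-TZVP the ethylthio member shows a reaction energy of -66.9 kcal/mol, the tert-butyl member one of -70.0 kcal/mol, so that the tert-butyl member lies 3.1 kcal/mol lower.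

The difference, the tert-butyl member's reaction energy less the ethylthio member's, is what a formal exchange would cost or give: the tert-butyl member's reaction forwards together with the ethylthio member's backwards.

The step from M06-2X/def2-TZVP to ωB97M-V/def2-TZVP changes the reaction energy of the ethylthio member by -0.1 kcal/mol and that of the tert-butyl member by +0.3 kcal/mol; that takes the difference from -3.5 kcal/mol to -3.1 kcal/mol: a change of 0.4 kcal/mol.

Within the class (196 counted pairs from 175 reactions), by size, reaction energies shift by 0.3 kcal/mol in the median and differences change by 0.3 kcal/mol; eight in ten differences change by no more than 0.5 kcal/mol; for the 128 pairs that can be ranked at M06-2X/def2-TZVP, the ranking at ωB97M-V/def2-TZVP is the same in 121, reversed in none and too close to call in 7; the pairs counted for the class include this pair.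

If a further pair from the class is to be judged, carry the difference at M06-2X/def2-TZVP over unchanged; eight times out of ten the difference at ωB97M-V/def2-TZVP lies within 0.5 kcal/mol of that; the lower member stays the lower in 121 of 128 pairs that can be ranked; single reaction energies are shifted no more than differences in this class: 0.3 kcal/mol against 0.3 kcal/mol in the median; the counts compare one setting with the other and give no verdict on either level.

This pair: a change of 0.4 kcal/mol in the difference, within the 0.5 kcal/mol that covers eight pairs in ten; at M06-2X/def2-TZVP as at ωB97M-V/def2-TZVP, the lower reaction energy belongs to the tert-butyl member.

How often such an estimate holds was counted on some computed cases of the class; for further cases it may hold less often.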